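The forecaster looked at the two structures and thought of a dipole and a partner for it. I write the step down as drawn: `O=[N+]([O-])c1cccc([N:9]=[N+:8]=[N-:1])c1.COC(=O)C[C:3]#[CH:4]>>COC(=O)C[c:3]1[n:1][n:8][n:9](-c2cccc([N+](=O)[O-])c2)[cH:4]1`. The step drawn here, read from left to right, is a 1,3-dipolar cycloaddition of an azide to an alkyne. Partner A is `[N-:1]=[N+:8]=[N:9]c1cccc([N+](=O)[O-])c1`, which bears N1, N8 and N9, and partner B is `[CH:4]#[C:3]CC(=O)OC`, which bears C3 and C4.

I read the drawing atom by atom. N9 carries the nitrophenyl ring. N8 stands in the middle of the azide chain. N1 is its free end. C4 is the terminal alkyne carbon and still has its hydrogen. C3 carries the methylene arm, and that arm ends in the methyl ester. I see two bonds to form: N9-C4 and N1-C3. The product holds a ring of five atoms. The aryl group stays on N9 in that ring, and the ester arm stays on C3.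

Now I follow the reasoning made from the structures alone. The forecaster reasoned that neither partner was strongly activated. It thought the nitro group on the ring should help a little. The forecaster argued that the alkyne would be close to a plain alkyl-substituted alkyne. The forecaster assumed that both partners would have to bend considerably before the new bonds could form. It expected that bending to fix the height of the barrier above the loosely bound complex. The forecaster mistook N1 for the more nucleophilic end, which in an azide is the substituted nitrogen, here N9. It expected the substituent on C3 to stabilise the character developing there. The forecaster concluded that N1-C3 should be the shorter bond and that N9-C4 should lag. It pictured the azide and the alkyne already noticeably bent at the saddle point. It expected a transition state midway along the path.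

I turn to the calculation and take one question at a time. Geometry comes before energy. The optimised saddle point has an N1-C3 distance of 2.14 Å at the transition state. The forecast of 2.15 Å for N1-C3 came out 0.01 Å too long, which counts as a hit. The second new bond comes next, with an N9-C4 distance of 2.24 Å. The forecast of 2.30 Å for N9-C4 came out 0.06 Å too long, which counts as a hit. N1-C3 at the transition state, 2.14 Å, is shorter than N9-C4, 2.24 Å. For the finished ring I take an N1-C3 distance of 1.37 Å at the product end of the path and an N9-C4 distance of 1.37 Å.

My next question is the height. The setting, unless another is named: electronic energy, ωB97M-V/def2-TZVP//B3LYP-D3(BJ)/def2-SVP, the gas phase, with a barrier measured from the complex of the two partners. What does the change of shape cost each partner? The calculation charges 18.9 kcal/mol of electronic energy to distort partner A into its transition-state shape at B3LYP-D3(BJ)/def2-SVP in the gas phase. Next comes 7.8 kcal/mol of electronic energy to distort partner B into its transition-state shape at B3LYP-D3(BJ)/def2-SVP in the gas phase. Then there is an electronic interaction energy of -13.2 kcal/mol between the two distorted partners at the transition state at B3LYP-D3(BJ)/def2-SVP in the gas phase. One height stands apart from the one I want, and I take it now: a barrier that comes to 13.6 kcal/mol above the separated molecules, in electronic energy at B3LYP-D3(BJ)/def2-SVP in the gas phase. The height I am after is a barrier that comes to 25.1 kcal/mol above the complex of the two partners, in electronic energy at ωB97M-V/def2-TZVP//B3LYP-D3(BJ)/def2-SVP in the gas phase. The blind forecast of 25.0 kcal/mol for the barrier in electronic energy above the complex of the two partners at ωB97M-V/def2-TZVP//B3LYP-D3(BJ)/def2-SVP in the gas phase came out 0.1 kcal/mol too low, which counts as a hit. The two ends of the path come next, with a reaction energy that comes to -67.5 kcal/mol between the minima at the two ends of the path, in electronic energy at ωB97M-V/def2-TZVP//B3LYP-D3(BJ)/def2-SVP in the gas phase.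

I go back to the saddle point and look at its electrons. Bond orders are Wiberg bond orders in the IAO basis and charges are IAO charges, at B3LYP-D3(BJ)/def2-SVP. The new bonds show a bond order of 0.31 for N1-C3 at the transition state and a bond order of 0.26 for N9-C4. The azide and alkyne bonds stand at a bond order of 2.11 for N8-N1 and a bond order of 2.53 for C4-C3. Which way does the charge move? Partner B has given up 0.07 e of charge at the transition state, and partner A has taken up 0.07 e of charge at the transition state. Which orbital pair stands closer? The gap from the HOMO of partner B to the LUMO of partner A at B3LYP-D3(BJ)/def2-SVP, 4.5 eV, is smaller than the gap from the HOMO of partner A to the LUMO of partner B at B3LYP-D3(BJ)/def2-SVP, 7.0 eV.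

One question remains: where on the path does the saddle point sit? N1-C3 stands at 23% of its change in bond order at the transition state. N9-C4 stands at 21% of its change in bond order. The two forming bonds have made 22% of their change in bond order on average. At the transition state, N1-C3 and N9-C4 are about equally far along, with a synchronicity of 0.94 at the transition state. Along the path the bonds change in one stage. The blind forecast that the transition state would be central does not hold: the saddle point is early.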